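Bonds to make in `[N-:8]=[N+:2]=[O:3].CCC[C:1]#[C:6]C>>CCC[c:1]1[o:3][n:2][n:8][c:6]1C`: O3-C1 and N8-C6. As drawn, no bond breaks outright. O3 is the oxygen end of the nitrous oxide, N8 is its terminal nitrogen with the formal negative charge, and N2 is the central nitrogen with the positive one. C1 bears the propyl chain, C6 bears the methyl group, and these two are the alkyne carbons. Closing both new bonds gives a ring of five atoms: C1, O3, N2, N8 and C6. Computed bond orders go down from one end of the path to the other for O3-N2, N2-N8 and C1-C6.

As drawn, from left to right, this step is a 1,3-dipolar cycloaddition of nitrous oxide to an alkyne.

Two things are open for me. How high is the climb from the separated molecules to the saddle point? And which number do I quote as the barrier once I go from bare electronic energy through the other kinds of energy?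

My convention for these notes: what follows is electronic energy at ωB97M-V/def2-TZVP on geometries from B3LYP-D3(BJ)/def2-SVP in the gas phase, with each barrier counted from the separated molecules, wherever nothing else is named. The starting number is a 28.8 kcal/mol barrier at ωB97M-V/def2-TZVP//B3LYP-D3(BJ)/def2-SVP in the gas phase, in electronic energy, above the separated molecules.

Zero-point energy is the next rung, and with it the saddle point stands at a 29.6 kcal/mol barrier at ωB97M-V/def2-TZVP//B3LYP-D3(BJ)/def2-SVP in the gas phase, in electronic energy with zero-point energy, above the separated molecules. For the shift alone, at B3LYP-D3(BJ)/def2-SVP in the gas phase, electronic energy with zero-point energy in place of electronic energy moves the barrier, counted from the separated molecules, by 0.8 kcal/mol: the two values count as about the same. Enthalpy comes next, with a 28.8 kcal/mol barrier at ωB97M-V/def2-TZVP//B3LYP-D3(BJ)/def2-SVP in the gas phase, in enthalpy, above the separated molecules. For its shift, at B3LYP-D3(BJ)/def2-SVP in the gas phase, enthalpy in place of electronic energy moves the barrier, counted from the separated molecules, by 0.0 kcal/mol: the two values count as about the same.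

The next rung is the quantity that transition state theory puts in the exponent of the rate constant: the difference between the saddle point and the reactants at a chosen temperature and standard state.

The plain harmonic version comes out as a 40.9 kcal/mol barrier at ωB97M-V/def2-TZVP//B3LYP-D3(BJ)/def2-SVP in the gas phase, in free energy (harmonic, 1 atm), above the separated molecules. Written as a shift, at B3LYP-D3(BJ)/def2-SVP in the gas phase, free energy (harmonic, 1 atm) in place of electronic energy raises the barrier, counted from the separated molecules, by 12.1 kcal/mol. Switching the treatment of the low modes brings a 40.7 kcal/mol barrier at ωB97M-V/def2-TZVP//B3LYP-D3(BJ)/def2-SVP in the gas phase, in free energy (low modes after Grimme, 1 atm), above the separated molecules. As a shift, at B3LYP-D3(BJ)/def2-SVP in the gas phase, free energy (low modes after Grimme, 1 atm) in place of electronic energy raises the barrier, counted from the separated molecules, by 11.9 kcal/mol.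

The standard state is the final rung on this ladder. Changing it gives a 39.0 kcal/mol barrier at ωB97M-V/def2-TZVP//B3LYP-D3(BJ)/def2-SVP in the gas phase, in free energy (harmonic, 1 M), above the separated molecules. With the low modes switched as well, the calculation has a 38.8 kcal/mol barrier at ωB97M-V/def2-TZVP//B3LYP-D3(BJ)/def2-SVP in the gas phase, in free energy (low modes after Grimme, 1 M), above the separated molecules.

Where does the step lead? The calculation gives a -39.9 kcal/mol reaction energy at B3LYP-D3(BJ)/def2-SVP in the gas phase, in electronic energy, between the minima at the two ends of the path. The step closes with a -42.4 kcal/mol reaction energy at ωB97M-V/def2-TZVP//B3LYP-D3(BJ)/def2-SVP in the gas phase, in electronic energy, between the minima at the two ends of the path.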